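The job in `c1coc([C:4]([CH:3]=[CH2:2])=[O:8])c1.C1C[CH:6]=[CH:1]O1>>c1coc([C:4]2=[CH:3][CH2:2][C@@H:6]3CCO[C@@H:1]3[O:8]2)c1` is to make two new bonds, C2-C6 and O8-C1, and no bond breaks outright. As drawn, from left to right, this step is a hetero-Diels-Alder reaction of a heterodiene with an alkene.

The left-hand molecule, `[CH2:2]=[CH:3][C:4](=[O:8])c1ccco1`, is a vinyl ketone with a furan ring on its carbonyl carbon. Its reacting atoms form a chain of four: C2 is the terminal methylene carbon, C3 is the next carbon and carries one hydrogen, C4 is the carbonyl carbon, and O8 is the carbonyl oxygen. The furan ring is attached to C4 through the ring carbon next to the furan oxygen. The right-hand molecule, `[CH:6]1=[CH:1]OCC1`, is dihydrofuran, a five-membered ring with one oxygen and one double bond, C6-C1. C1 is bonded to the ring oxygen, C6 is bonded to a ring methylene, and each carries one hydrogen.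

The new bond C2-C6 joins the methylene end of the ketone to the alkene carbon next to the ring methylene. The new bond O8-C1 joins the carbonyl oxygen to the alkene carbon next to the ring oxygen. In the same step, C2-C3, C4-O8 and C6-C1 each drop to a single bond, and C3-C4 rises to a double bond. At the transition state, which is endo, the reacting atoms form a ring of six atoms.

The product, `[CH:3]1=[C:4](c2ccco2)[O:8][C@H:1]2OCC[C@H:6]2[CH2:2]1`, has a new six-membered ring made of O8, C4, C3, C2, C6 and C1, fused to the old five-membered ring along C6-C1. C1 now bears two oxygens and a hydrogen, C6 now bears C2 and a hydrogen, and C4 bears O8, the furan ring and the new double bond to C3.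

On geometries from B3LYP-D3(BJ)/def2-SVP throughout: electronic energies in the gas phase, with barriers from the separated molecules. This step's barrier is 10.4 kcal/mol at B3LYP-D3(BJ)/def2-SVP and 14.4 kcal/mol at B3LYP-D3(BJ)/def2-TZVP: it moves by +4.0 kcal/mol. Among the 153 steps of its class computed alike the median move is +3.8 kcal/mol; between +3.0 kcal/mol and +4.5 kcal/mol lie eight of ten: this step lies inside that span. The barrier at B3LYP-D3(BJ)/def2-SVP with the class's median added came within 0.8 kcal/mol of the barrier at B3LYP-D3(BJ)/def2-TZVP in eight of ten or more of these steps: allow for as much on a next step of the class. Held against this step: the sum, 14.2 kcal/mol, lies 0.2 kcal/mol from the barrier at B3LYP-D3(BJ)/def2-TZVP, 14.4 kcal/mol: inside the allowance.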